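`C=[CH:8][C:5](=O)[C:3](=C)[CH:6]=O`

The ring of four atoms at the saddle point runs through C3, C5, C8 and C6, the reacting atoms of this step: `C=[CH:8][C:5](=O)[C:3](=C)[CH:6]=O>>C=[C:3]=[C:5]=O.C=[CH:8][CH:6]=O`. Sorted by what happens to the bonds, this step stands with steps that start from one molecule, from two public data sets, recomputed at one level, in which likewise a carbon-carbon bond forms, two carbon-carbon bonds break and a carbon-carbon single bond becomes a double bond. Membership goes by the changing bonds and by which of them share an atom, not by what else the molecule bears; the largest member has 10 non-hydrogen atoms.

Notes on the drawing. The reactant is an open-chain ketone: its carbonyl carbon C5 bears the oxygen and has two carbon neighbours, C8 and C3. C8 is the inner carbon of a vinyl group and carries one hydrogen. C3 carries a methylene group through a double bond, and its third neighbour is C6. C6 is an aldehyde carbon, with one hydrogen and a doubly bonded oxygen. Between these atoms, C5-C8 breaks, C3-C6 breaks, C6-C8 forms, and C5-C3 rises to a double bond. The one molecule becomes two. The new C6-C8 bond makes propenal, where C6 now bears the vinyl group, a hydrogen and the oxygen. The new double bond between C5 and C3 makes a cumulated chain: C3 now has two double bonds, to its methylene carbon and to C5, and C5 has two double bonds, to C3 and to oxygen.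

In this class one molecule passes through the saddle point; its barriers here are measured from the minimum at the reactant end of the path, at B3LYP-D3(BJ)/def2-SVP, gas phase, on that level's own geometries and harmonic frequencies. Vibrations keep half a quantum each even at absolute zero: the zero-point energy; its change on the way to the saddle point goes into the barrier. In electronic energy the barrier is 77.9 kcal/mol, with zero-point energy 75.2 kcal/mol: this step's correction comes to -2.7 kcal/mol. Counted over 406 of the class's steps, the correction has a median of -2.8 kcal/mol; the middle four fifths reach from -3.8 kcal/mol to -2.0 kcal/mol; the step told here lies inside that range. With 2.8 kcal/mol taken off, the electronic barrier met the barrier with zero-point energy within 1.0 kcal/mol in at least four of five counted steps; the same serves for a further step of the class. Here: 75.1 kcal/mol with the median correction, 75.2 kcal/mol by the calculation: 0.1 kcal/mol apart, inside the margin.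

How often such an estimate holds was counted on some computed cases of the class; for further cases it may hold less often.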